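Two bonds have to form in `CN(C)C(=O)[CH:7]=[N+:1]=[N-:3].FC(F)(F)C[C:9]#[CH:4]>>CN(C)C(=O)[C@H:7]1[N:1]=[N:3][CH:4]=[C:9]1CC(F)(F)F`: C7-C9 and N3-C4. No bond is drawn as breaking. C7-N1 drops to a single bond. C9-C4 is a triple bond on the left side and a double bond on the right. The step drawn here, read from left to right, is a 1,3-dipolar cycloaddition of a diazo compound to an alkyne.

I place the groups now. C7 carries the dimethylamide group and one hydrogen. N3 is the terminal nitrogen of the diazo unit. C4 is the alkyne end with its hydrogen, and C9 carries the methylene group that bears the trifluoromethyl group. So C7 joins C9, N3 joins C4, and the product holds a ring of five atoms as drawn: C7, N1, N3, C4, C9.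

The saddle point and the minima on both sides were optimised at B3LYP-D3(BJ)/def2-SVP in the gas phase. In the transition state the amide carbonyl group is s-trans to the C7-N1 bond, and the reacting atoms form a ring of five atoms. Every other level is a single point on those geometries. How high is the barrier at the geometry's own level? What does each other level give for this saddle point? How far does each one stand from the geometry's own number?

Unless something else is named, barriers are counted from the separated molecules and given in electronic energy, in the gas phase, at B3LYP-D3(BJ)/def2-SVP. The geometry's own level gives a 12.6 kcal/mol barrier above the separated molecules, in electronic energy at B3LYP-D3(BJ)/def2-SVP in the gas phase. Now the single points. I take them one functional after another, and within a functional one basis set after another. The opening single point gives a 20.5 kcal/mol barrier above the separated molecules, in electronic energy at B3LYP/6-31G(d)//B3LYP-D3(BJ)/def2-SVP in the gas phase. Next comes a 15.7 kcal/mol barrier above the separated molecules, in electronic energy at M06-2X/6-31G(d)//B3LYP-D3(BJ)/def2-SVP in the gas phase. The same functional with the other basis set gives a 21.1 kcal/mol barrier above the separated molecules, in electronic energy at M06-2X/def2-TZVP//B3LYP-D3(BJ)/def2-SVP in the gas phase. The remaining level gives a 21.8 kcal/mol barrier above the separated molecules, in electronic energy at ωB97X-D/def2-TZVP//B3LYP-D3(BJ)/def2-SVP in the gas phase.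

Now the product side, in the same order. The geometry's own level gives a reaction energy of -53.8 kcal/mol between the separate, relaxed molecules of the two sides, in electronic energy at B3LYP-D3(BJ)/def2-SVP in the gas phase. The opening single point gives a reaction energy of -49.5 kcal/mol between the separate, relaxed molecules of the two sides, in electronic energy at B3LYP/6-31G(d)//B3LYP-D3(BJ)/def2-SVP in the gas phase. Next comes a reaction energy of -57.8 kcal/mol between the separate, relaxed molecules of the two sides, in electronic energy at M06-2X/6-31G(d)//B3LYP-D3(BJ)/def2-SVP in the gas phase. The third single point gives a reaction energy of -48.2 kcal/mol between the separate, relaxed molecules of the two sides, in electronic energy at M06-2X/def2-TZVP//B3LYP-D3(BJ)/def2-SVP in the gas phase. The remaining level gives a reaction energy of -51.9 kcal/mol between the separate, relaxed molecules of the two sides, in electronic energy at ωB97X-D/def2-TZVP//B3LYP-D3(BJ)/def2-SVP in the gas phase.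

I return to the barriers and hold each against the geometry's own number. For the opening single point, in electronic energy in the gas phase, the change from B3LYP-D3(BJ)/def2-SVP to B3LYP/6-31G(d)//B3LYP-D3(BJ)/def2-SVP raises the barrier, counted from the separated molecules, by 7.9 kcal/mol. For the second, in electronic energy in the gas phase, the change from B3LYP-D3(BJ)/def2-SVP to M06-2X/6-31G(d)//B3LYP-D3(BJ)/def2-SVP raises the barrier, counted from the separated molecules, by 3.1 kcal/mol. For the third, in electronic energy in the gas phase, the change from B3LYP-D3(BJ)/def2-SVP to M06-2X/def2-TZVP//B3LYP-D3(BJ)/def2-SVP raises the barrier, counted from the separated molecules, by 8.5 kcal/mol. For the remaining level, in electronic energy in the gas phase, the change from B3LYP-D3(BJ)/def2-SVP to ωB97X-D/def2-TZVP//B3LYP-D3(BJ)/def2-SVP raises the barrier, counted from the separated molecules, by 9.2 kcal/mol.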